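Student: When someone quotes the barrier of this selenoxide elimination, which number do they mean?

Let us begin with the structure, `CO[CH2:1][CH2:6][Se@@:8](C)=[O:3]`. C1 carries a methoxy group and the hydrogen H1. Next to it stands the methylene carbon C6, which is bonded to Se8. The selenium bears a methyl group and the oxygen O3. On the way to `[CH2:6]=[CH:1]OC` and `C[Se:8][OH:3]`, H1-O3 forms, H1-C1 breaks and C6-Se8 breaks, while C1-C6 rises to a double bond and Se8-O3 drops to a single bond. The reacting atoms C1, H1, O3, Se8 and C6 close a ring of five atoms at the transition state.

What would one expect from this alone? The forecaster reasoned that a compact cyclic transfer within one molecule should cost less than an unassisted elimination. It thought that C1 would take on some carbanion character as H1 leaves, and that the methoxy lone pairs would work against this. The forecaster argued that the same oxygen would stabilise the forming double bond, so that the net effect of the methoxy group should be small. An alkyl group on selenium was expected to give a somewhat poorer leaving fragment. For the reaction energy, the forecaster reasoned that the new bond from oxygen to hydrogen and the conjugated enol ether should pay for the bonds given up, while it expected the weak single bond between selenium and oxygen to limit the gain.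

Now an energy is needed, and with it a convention: barriers are counted from the reactant at its lowest located minimum; unless something else is named they are given in electronic energy, in the gas phase, at ωB97M-V/def2-TZVP//B3LYP-D3(BJ)/def2-SVP. In that convention the calculation gives a barrier of 28.3 kcal/mol in electronic energy above the reactant at its lowest located minimum at ωB97M-V/def2-TZVP//B3LYP-D3(BJ)/def2-SVP in the gas phase. On the height of the climb, the blind forecast of 22.0 kcal/mol for the barrier in electronic energy above the reactant at its lowest located minimum at ωB97M-V/def2-TZVP//B3LYP-D3(BJ)/def2-SVP in the gas phase came out 6.3 kcal/mol too low. For the two sides of the equation the calculation gives a reaction energy of -1.8 kcal/mol in electronic energy between the separate, relaxed molecules of the two sides at ωB97M-V/def2-TZVP//B3LYP-D3(BJ)/def2-SVP in the gas phase. Here the blind forecast of -4.0 kcal/mol for the reaction energy in electronic energy between the separate, relaxed molecules of the two sides at ωB97M-V/def2-TZVP//B3LYP-D3(BJ)/def2-SVP in the gas phase came out 2.2 kcal/mol too low.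

Your question starts with the point from which one begins to count. The path that leads back from the saddle point ends in a minimum of its own. For it the calculation gives a barrier of 28.3 kcal/mol in electronic energy above the minimum at the reactant end of the path at ωB97M-V/def2-TZVP//B3LYP-D3(BJ)/def2-SVP in the gas phase.

Next comes the level of theory, with the saddle point left as it is: on this one geometry the barrier in electronic energy above the reactant at its lowest located minimum in the gas phase comes to 20.6 kcal/mol at B3LYP-D3(BJ)/def2-SVP, 24.4 kcal/mol at M06-2X/def2-SVP, 25.5 kcal/mol at ωB97M-V/def2-SVP and 28.3 kcal/mol at ωB97M-V/def2-TZVP. Against the geometry's own level, going from B3LYP-D3(BJ)/def2-SVP to M06-2X/def2-SVP//B3LYP-D3(BJ)/def2-SVP, in electronic energy in the gas phase, raises the barrier by 3.7 kcal/mol. Likewise, going from B3LYP-D3(BJ)/def2-SVP to ωB97M-V/def2-SVP//B3LYP-D3(BJ)/def2-SVP, in electronic energy in the gas phase, raises the barrier by 4.8 kcal/mol.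

The medium remains. According to the calculation, going from the gas phase to a conductor-like polarizable continuum model of toluene at B3LYP-D3(BJ)/def2-SVP, in electronic energy, raises the barrier by 1.2 kcal/mol. For the second medium, going from the gas phase to a conductor-like polarizable continuum model of acetonitrile at B3LYP-D3(BJ)/def2-SVP, in electronic energy, raises the barrier by 2.2 kcal/mol.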